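In `CC(C)O[C:5]([CH-:2][N+:9]#[C:1]C)=[C:6](C)[CH3:8]>>CC(C)O/[C:5](=[CH:2]/[N:9]=[CH:1]/C)[C:6](C)=[CH2:8]`, C1 carries a methyl group and C8 is a methyl carbon on C6, which bears a second methyl group. The step drawn here, read from left to right, is a [1,6] shift of hydrogen from a methyl group, cis to the dipole on the far carbon of the vinyl group, to the nitrile carbon of a C-vinyl nitrile ylide, giving a 2-azatriene. In the reactant, C6 is doubly bonded to C5, and C5 carries an isopropoxy group and C2. C2 bears one hydrogen and a formal negative charge. It is singly bonded to N9, which bears a formal positive charge and is triply bonded to C1. A chain of six atoms, C8, C6, C5, C2, N9 and C1, links the two carbons between which H8 passes. The H8-C8 bond breaks and the H8-C1 bond forms in the same step. C8-C6 rises to a double bond, which leaves C8 as a methylene end. C6-C5 drops to a single bond, and C5-C2 rises to a double bond. In the product, C1 bears the former H8 and its methyl group and is doubly bonded to N9, and the drawing carries no formal charge on any atom. The structures are the gas-phase ones throughout, and a solvent model is laid on them in single-point calculations; one level serves throughout, B3LYP-D3(BJ)/def2-SVP, and the energies are electronic; each barrier stands above the reactant at its lowest located minimum. This step's barrier stands at 13.6 kcal/mol in the gas phase and at 13.9 kcal/mol in a conductor-like polarizable continuum model of toluene; the shift with the change of medium is +0.3 kcal/mol. Across the 166 steps counted in this class, the shift of the barrier has +0.6 kcal/mol as its median and +0.4 kcal/mol to +0.8 kcal/mol as the span of eight in ten; this step, itself not counted, lies below that span. With a further step of the class in view, to get the barrier in the conductor-like model of toluene, add 0.6 kcal/mol to the one in the gas phase, the margin being 0.2 kcal/mol, the farthest that the span runs from its median; the margin takes up the spread of the shift: how near a continuum model comes to a real solvent is another matter. Carried out on this step, the rule gives 13.6 kcal/mol plus 0.6 kcal/mol, that is 14.2 kcal/mol; the calculation in the conductor-like model of toluene gives 13.9 kcal/mol, a distance of 0.3 kcal/mol, outside the margin; with nothing added the gap would be the same, 0.3 kcal/mol.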